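Which bonds does the step `Fc1cc(F)cc([C:10]([CH:8]=[C:6]=[O:7])=[O:1])c1.CO[C:4]#[CH:5]>>CO[c:4]1[o:1][c:10](-c2cc(F)cc(F)c2)[cH:8][c:6](=[O:7])[cH:5]1` have to make and change, and how high is its barrier in each of two kinds of calculation?

The step drawn here, read from left to right, is a [4+2] cycloaddition of an alpha-oxoketene with an alkyne to a 4H-pyran-4-one.

Two bonds have to be made, O1-C4 and C6-C5, and each joins the two molecules: O1 of the oxoketene bonds to C4 of the alkyne, and C6 of the oxoketene bonds to C5 of the alkyne. No bond has to be broken outright; the other changes are changes of bond order within each partner.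

In the oxoketene, C10 is a ketone carbon. It holds O1 by a double bond and bears a phenyl ring with two fluorine atoms, each meta to the ring carbon bonded to C10. C8 bears one hydrogen and links C10 to C6. C6 is the ketene carbon, doubly bonded to both C8 and O7. The chain O1, C10, C8, C6 has O1 and C6 as its ends, and these two atoms take up the alkyne. In the alkyne, C4 bears a methoxy group and C5 bears one hydrogen.

Across the step, O1-C10 drops to a single bond, C8-C6 drops to a single bond, C10-C8 rises to a double bond, and the triple bond C4-C5 becomes a double bond.

The product has a new six-membered ring of O1, C4, C5, C6, C8 and C10. In it, C4 bears the methoxy group, C5 and C8 one hydrogen each, C6 the carbonyl oxygen O7, and C10 the fluorinated phenyl ring.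

The geometries come from B3LYP-D3(BJ)/def2-SVP; the barriers, electronic energies in the gas phase, count from the separated molecules. This step's barrier is 2.5 kcal/mol at B3LYP-D3(BJ)/def2-SVP and 5.4 kcal/mol at B3LYP-D3(BJ)/def2-TZVP: it moves by +2.9 kcal/mol. Of its class 47 steps are computed alike: for them that move has a median of +3.4 kcal/mol, and eight of ten lie between +2.9 kcal/mol and +4.1 kcal/mol: this step lies at the lower edge of that span. A next step of this class computed alike: its barrier at B3LYP-D3(BJ)/def2-SVP plus the class's median, give or take 0.7 kcal/mol, is what to expect at B3LYP-D3(BJ)/def2-TZVP: it held in eight of ten or more of these steps. This step's own sum, 5.9 kcal/mol, misses its barrier at B3LYP-D3(BJ)/def2-TZVP by 0.5 kcal/mol: within the allowance.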